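Here is the step we follow today, written out with its labels: `C1CCC([C@@H:2]2[CH:4]=[CH:5][S:3]2)C1>>C1CCC(/[CH:2]=[CH:4]/[CH:5]=[S:3])C1`. Look at the left side first. C2 carries the cyclopentyl group and one hydrogen, and it is bonded to S3 and to C4. C4 and C5 each carry one hydrogen and share the double bond. C5 is bonded to S3, and S3 carries no further group. The left side holds a four-membered ring, and the cyclopentyl group brings a five-membered ring of its own. C2 is also the stereocentre of the drawing.

Now read the right side atom by atom. You get an open chain: S3 at one end, then C5, C4 and C2, and the cyclopentyl group at the other end. S3 is doubly bonded to C5, C4 is singly bonded to C5, and C2 is doubly bonded to C4. Compare the two sides and you can name the changes. S3-C2 breaks. C5-C4 drops to a single bond. S3-C5 rises to a double bond, and C4-C2 rises to a double bond. The cyclopentyl ring is drawn alike on both sides.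

The step drawn here, read from left to right, is a four-electron ring opening of a 2H-thiete. The path runs in one stage.

That leaves the path itself, and you walk along it from the reactant end to the product end. For everything that comes, unless the sentence names something else, read every energy as electronic energy at B3LYP-D3(BJ)/def2-SVP in the gas phase and every barrier as measured from the minimum at the reactant end of the path. Likewise, the bond orders are of Wiberg's kind, in the IAO basis and the charges are IAO charges.

Start with the bond that breaks, S3-C2. In the calculation, 3% of the way along the stretch of the path in which the bonds change, the electronic energy at B3LYP-D3(BJ)/def2-SVP in the gas phase lies 9.8 kcal/mol above the minimum at the reactant end of the path; S3-C2 measures 2.08 Å (bond order 0.91).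

Where does the transition state lie? 56% of the stretch of the path in which the bonds change lies before the transition state. How far has the bond change come there? Judged by how far the bond change has come at the transition state, 47% (under 40% early, over 60% late), the transition state is central; the per cent of the stretch says where it lies on the way, which is another measure. And where along the stretch does S3-C2 reach its midpoint? S3-C2 is half changed at 58% of the stretch of the path in which the bonds change.

How high is the climb to the transition state? The calculation puts the climb at a barrier of 20.8 kcal/mol in electronic energy above the minimum at the reactant end of the path at B3LYP-D3(BJ)/def2-SVP in the gas phase. Right beside it stands a barrier of 26.6 kcal/mol in electronic energy above the minimum at the reactant end of the path at ωB97M-V/def2-TZVP//B3LYP-D3(BJ)/def2-SVP in the gas phase.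

Now go back to S3-C2. 96% of the way along the stretch of the path in which the bonds change, the electronic energy at B3LYP-D3(BJ)/def2-SVP in the gas phase lies 12.7 kcal/mol above the minimum at the reactant end of the path; S3-C2 measures 2.74 Å (bond order 0.20).

From the point at 96% of that stretch the energy has 21.3 kcal/mol yet to fall to the minimum at the product end of the path. The calculation finds a reaction energy of -8.6 kcal/mol in electronic energy between the minima at the two ends of the path at B3LYP-D3(BJ)/def2-SVP in the gas phase.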